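`[CH3:4][OH:5].C[C:8](c1ccoc1)=[O:1]`

I start with the reacting atoms. C8 carries a methyl group, a furan ring and the carbonyl oxygen O1. C4 carries three hydrogens and the hydroxyl oxygen O5, and H5 sits on O5. That settles what stands at the two centres. Here is the step: `[CH3:4][OH:5].C[C:8](c1ccoc1)=[O:1]>>[CH2:4]=[O:5].C[C@@H:8](c1ccoc1)[OH:1]`. As drawn, from left to right, this step is an uncatalysed transfer of two hydrogens from an alcohol to a carbonyl group.

I read the changes off the drawing. H4-C8 and H5-O1 form. H4-C4 and O5-H5 break. C4-O5 rises to a double bond. C8-O1 drops to a single bond.

Now to what the structures alone suggested. The forecaster pictured both hydrogens moving in one concerted motion. With no catalyst to polarize the partners, the step should be costly. The forecaster reasoned that the hydride must leave an unactivated carbon and the proton a neutral hydroxyl at once. The furan ring should delocalize the carbonyl and make C8 somewhat less electrophilic. That should raise the barrier a little. The forecaster judged methanol the poorest hydride donor among the alcohols.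

The forecaster reasoned that dehydrogenating the alcohol should cost more than reducing the ketone recovers. It judged the formaldehyde carbonyl weak. It thought the ketone carbonyl stabilised by the methyl group and the ring. Lost conjugation should count against the products as well. The step was expected to be uphill.

I need an energy now. Barriers are counted from the separated molecules; unless something else is named they are given in electronic energy, in the gas phase, at ωB97M-V/def2-TZVP//B3LYP-D3(BJ)/def2-SVP. I take the bare electronic energy as my base, and the calculation arrives at a 34.6 kcal/mol barrier in electronic energy above the separated molecules at ωB97M-V/def2-TZVP//B3LYP-D3(BJ)/def2-SVP in the gas phase. The blind forecast of 40.0 kcal/mol for the barrier in electronic energy above the separated molecules at ωB97M-V/def2-TZVP//B3LYP-D3(BJ)/def2-SVP in the gas phase lies 5.4 kcal/mol over the calculated value.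

I go through the kinds of energy one at a time. With zero-point energy I have a 32.0 kcal/mol barrier in electronic energy with zero-point energy above the separated molecules at ωB97M-V/def2-TZVP//B3LYP-D3(BJ)/def2-SVP in the gas phase.

The enthalpy of activation is the enthalpy of the saddle point minus that of the separated molecules, so it holds the zero-point and thermal terms of both. For this kind I write down a 30.9 kcal/mol barrier in enthalpy above the separated molecules at ωB97M-V/def2-TZVP//B3LYP-D3(BJ)/def2-SVP in the gas phase.

Free energy is next, and I get a 43.6 kcal/mol barrier in free energy (harmonic, 1 atm) above the separated molecules at ωB97M-V/def2-TZVP//B3LYP-D3(BJ)/def2-SVP in the gas phase. The treatment of low modes gives a 44.2 kcal/mol barrier in free energy (low modes after Grimme, 1 atm) above the separated molecules at ωB97M-V/def2-TZVP//B3LYP-D3(BJ)/def2-SVP in the gas phase.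

I switch the standard state. The harmonic treatment now gives a 41.7 kcal/mol barrier in free energy (harmonic, 1 M) above the separated molecules at ωB97M-V/def2-TZVP//B3LYP-D3(BJ)/def2-SVP in the gas phase. With the low modes treated as well, I settle on a 42.3 kcal/mol barrier in free energy (low modes after Grimme, 1 M) above the separated molecules at ωB97M-V/def2-TZVP//B3LYP-D3(BJ)/def2-SVP in the gas phase.

Now I turn to where the step leads. I find a 13.9 kcal/mol reaction energy in electronic energy between the minima at the two ends of the path at B3LYP-D3(BJ)/def2-SVP in the gas phase. I note an 11.5 kcal/mol reaction energy in electronic energy between the minima at the two ends of the path at ωB97M-V/def2-TZVP//B3LYP-D3(BJ)/def2-SVP in the gas phase. I record an 11.4 kcal/mol reaction energy in electronic energy between the separate, relaxed molecules of the two sides at ωB97M-V/def2-TZVP//B3LYP-D3(BJ)/def2-SVP in the gas phase. The blind forecast of 8.0 kcal/mol for the reaction energy in electronic energy between the separate, relaxed molecules of the two sides at ωB97M-V/def2-TZVP//B3LYP-D3(BJ)/def2-SVP in the gas phase lies 3.4 kcal/mol under the calculated value.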